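`FC(F)(F)[C:6]([CH2:7][O:1][CH:2]=[CH2:3])=[CH2:4]`

Six atoms carry all the change here: O1, C2, C3, C4, C6 and C7, which close into a ring at the saddle point, in a chair shape. The starting material is `FC(F)(F)[C:6]([CH2:7][O:1][CH:2]=[CH2:3])=[CH2:4]`. In it O1 links the vinyl group C2, C3 to the methylene C7, and C7 hangs on C6, the carbon that also bears the trifluoromethyl group and the terminal methylene C4. To reach `FC(F)(F)[C:6](=[CH2:7])[CH2:4][CH2:3][CH:2]=[O:1]`, C3-C4 forms and O1-C7 breaks. Around the ring the remaining bonds shift accordingly. C2-O1 rises to a double bond, giving the aldehyde, and C7-C6 rises to a double bond. C3-C2 drops to a single bond, and C6-C4 drops to a single bond. The trifluoromethyl group stays on C6 and takes no part in the bond changes as drawn.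

For anyone planning to use this rearrangement, the practical question is how high the climb to that chair is. A second question comes with it: how much does the answer depend on the method chosen to evaluate the energy, and on the surrounding medium?

A convention is needed before any number: the level is ωB97M-V/def2-TZVP//B3LYP-D3(BJ)/def2-SVP in the gas phase and the energies are given in electronic energy, unless something else is named; a barrier is counted from the reactant at its lowest located minimum. Under that convention the chair stands at a barrier of 31.6 kcal/mol in electronic energy above the reactant at its lowest located minimum at ωB97M-V/def2-TZVP//B3LYP-D3(BJ)/def2-SVP in the gas phase.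

What do other methods make of the very same geometries? Side by side, with the saddle point and the minima on both sides kept as optimised at B3LYP-D3(BJ)/def2-SVP, the barrier in electronic energy above the reactant at its lowest located minimum in the gas phase comes to 27.4 kcal/mol at B3LYP-D3(BJ)/def2-SVP, 26.4 kcal/mol at B3LYP-D3(BJ)/def2-TZVP, 31.5 kcal/mol at M06-2X/6-311+G(d,p), 33.1 kcal/mol at ωB97X-D/def2-SVP and 31.6 kcal/mol at ωB97M-V/def2-TZVP. Each can be set against the method that produced the geometries. With the bigger basis set, going from B3LYP-D3(BJ)/def2-SVP to B3LYP-D3(BJ)/def2-TZVP//B3LYP-D3(BJ)/def2-SVP, in electronic energy in the gas phase, moves the barrier, counted from the reactant at its lowest located minimum, by 0.9 kcal/mol, which counts as about the same. For another functional, going from B3LYP-D3(BJ)/def2-SVP to M06-2X/6-311+G(d,p)//B3LYP-D3(BJ)/def2-SVP, in electronic energy in the gas phase, raises the barrier, counted from the reactant at its lowest located minimum, by 4.1 kcal/mol. For a further one, going from B3LYP-D3(BJ)/def2-SVP to ωB97X-D/def2-SVP//B3LYP-D3(BJ)/def2-SVP, in electronic energy in the gas phase, raises the barrier, counted from the reactant at its lowest located minimum, by 5.7 kcal/mol.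

What happens when the molecule is placed in a model solvent? For toluene, going from the gas phase to a conductor-like polarizable continuum model of toluene at B3LYP-D3(BJ)/def2-SVP, in electronic energy, lowers the barrier, counted from the reactant at its lowest located minimum, by 1.1 kcal/mol. In the other toluene model, going from the gas phase to the SMD (solvation model based on density) continuum model of toluene at B3LYP-D3(BJ)/def2-SVP, in electronic energy, lowers the barrier, counted from the reactant at its lowest located minimum, by 1.5 kcal/mol. For acetonitrile, going from the gas phase to a conductor-like polarizable continuum model of acetonitrile at B3LYP-D3(BJ)/def2-SVP, in electronic energy, lowers the barrier, counted from the reactant at its lowest located minimum, by 2.1 kcal/mol. Finally, going from the gas phase to the SMD (solvation model based on density) continuum model of acetonitrile at B3LYP-D3(BJ)/def2-SVP, in electronic energy, lowers the barrier, counted from the reactant at its lowest located minimum, by 2.5 kcal/mol.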